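I start with `C=C/[CH:3]=[CH:9]\[CH:5]=[CH:7]/[CH2:4]N(C)C>>C=C[CH2:3]/[CH:9]=[CH:5]\[CH:7]=[CH:4]\N(C)C`. C4 carries the dimethylamino group and two hydrogens, and one of those hydrogens is H4. C3 carries a vinyl group. Between them runs a chain: C3, C9, C5, C7, C4. As drawn, the reactant has three carbon-carbon double bonds, and two of them lie in that chain.

Now I read the changes. H4-C4 breaks. H4-C3 forms. So one bond forms and one bond breaks, and H4 ends up on C3. C4-C7 rises to a double bond. C5-C9 rises to a double bond. C7-C5 drops to a single bond. C9-C3 drops to a single bond. The vinyl group stays as drawn, and the nitrogen stays on C4.

This is one step, so I need one saddle point. That saddle point and the minima on both sides were optimised at B3LYP-D3(BJ)/def2-SVP in the gas phase. Every other level here is a single point on those geometries.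

What is open? Which way does the barrier shift at each other level? By how much? How high is it at each of the three levels? And what is the reaction energy at each?

I fix my bookkeeping now: energies are given in electronic energy at B3LYP-D3(BJ)/def2-SVP in the gas phase, unless something else is named, and a barrier is counted from the reactant at its lowest located minimum.

I stay with the same basis set for the next level. Going from B3LYP-D3(BJ)/def2-SVP to B3LYP/def2-SVP//B3LYP-D3(BJ)/def2-SVP, in electronic energy in the gas phase, raises the barrier, counted from the reactant at its lowest located minimum, by 2.5 kcal/mol.

Now I change the functional and the basis set in one move. Going from B3LYP-D3(BJ)/def2-SVP to M06-2X/6-31G(d)//B3LYP-D3(BJ)/def2-SVP, in electronic energy in the gas phase, raises the barrier, counted from the reactant at its lowest located minimum, by 3.3 kcal/mol.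

That settles the shifts. Next I write down the barriers themselves for this saddle point. The barrier in electronic energy above the reactant at its lowest located minimum in the gas phase, always with the saddle point and the minima on both sides as optimised at B3LYP-D3(BJ)/def2-SVP, comes to 34.5 kcal/mol at B3LYP-D3(BJ)/def2-SVP, 37.0 kcal/mol at B3LYP/def2-SVP and 37.8 kcal/mol at M06-2X/6-31G(d).

Now I turn to the two ends of the step, the reactant with H4 on C4 and the product with the former H4 on C3. Between them, the calculation gives a -3.5 kcal/mol reaction energy in electronic energy between the separate, relaxed molecules of the two sides at B3LYP-D3(BJ)/def2-SVP in the gas phase. I note next a -5.0 kcal/mol reaction energy in electronic energy between the separate, relaxed molecules of the two sides at B3LYP/def2-SVP//B3LYP-D3(BJ)/def2-SVP in the gas phase. The last entry on my list is a -3.0 kcal/mol reaction energy in electronic energy between the separate, relaxed molecules of the two sides at M06-2X/6-31G(d)//B3LYP-D3(BJ)/def2-SVP in the gas phase.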